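`c1ccc([C:7]#[N+:5][CH2-:9])cc1.COCC[C:4]#[CH:1]>>COCC[C:4]1=[CH:1][CH2:9][N:5]=[C:7]1c1ccccc1`

`c1ccc([C:7]#[N+:5][CH2-:9])cc1.FC(F)(F)C[C:4]#[CH:1]>>FC(F)(F)C[C:4]1=[CH:1][CH2:9][N:5]=[C:7]1c1ccccc1`

The two reactions drawn here belong to one class: read from left to right, each is a 1,3-dipolar cycloaddition of a nitrile ylide to an alkyne.

The same nitrile ylide enters both reactions: a phenyl group sits on C7, C7 is triple-bonded to N5, and N5 is attached to the methylene end C9. N5 carries the formal positive charge and C9 the formal negative one. The partner in each case is a terminal alkyne, with a hydrogen on C1 and a side chain on C4, and in both alkynes that side chain begins with a methylene group. Two bonds form in each reaction, C7-C4 and C9-C1, and no bond is drawn as breaking. C4-C1, a triple bond in the alkyne, is drawn as a double bond in the product. The carbon-nitrogen triple bond of the ylide is likewise drawn as a double bond in the product.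

The one group that is changed stands at the end of the side chain: methoxymethyl in the methoxymethyl member, trifluoromethyl in the trifluoromethyl member. It is bonded to the methylene on C4, so it sits on no reacting atom and next to none, but further off, with that methylene between it and C4.

Each product holds a five-membered ring of four carbons and one nitrogen. The ring runs through C4, C1, C9, N5 and C7; C7 keeps the phenyl group, C4 keeps the side chain, C1 keeps its hydrogen, and C9 remains a methylene.

One set of geometries, from the gas phase, serves both media; two barriers that lie 1.0 kcal/mol or less apart count as too close to call; a barrier means, for both members, the height above the separated molecules; the kind of energy and the level stay the same throughout: electronic energy, at B3LYP-D3(BJ)/def2-SVP.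

For the methoxymethyl member the barrier in the gas phase is 5.4 kcal/mol, for the trifluoromethyl member it is 4.2 kcal/mol; between the two lies a gap of 1.2 kcal/mol, the trifluoromethyl member being the lower.

In a conductor-like polarizable continuum model of toluene, the methoxymethyl member has a barrier of 6.2 kcal/mol and the trifluoromethyl member one of 5.0 kcal/mol: the two lie 1.2 kcal/mol apart, and the trifluoromethyl member has the lower barrier.

The methoxymethyl member's barrier moves by +0.8 kcal/mol from the gas phase to the conductor-like model of toluene, the trifluoromethyl member's by +0.8 kcal/mol: taken as the trifluoromethyl member's barrier less the methoxymethyl member's, the gap is -1.2 kcal/mol before the change and after, the same to the tenth.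

Over 242 counted pairs, made of 245 reactions of this class, the same change of medium moves a barrier by 1.0 kcal/mol in the median and a pair's gap by 0.2 kcal/mol, sizes without sign; eight of ten gaps move by 0.5 kcal/mol or less; taken over the 167 pairs whose gap is called in the gas phase: the same order in the conductor-like model of toluene in 159, the other order in none, too close to call in 8; this pair is among those counted.

Where a further pair of the class comes in, carry the gap over from the gas phase to the conductor-like model of toluene unchanged and allow 0.5 kcal/mol, which covers eight cases of ten; the barriers themselves move at least twice as far: 1.0 kcal/mol in the median against 0.2 kcal/mol; the 0.5 kcal/mol comes from the spread of the gaps' moves and says nothing of the error of the continuum model.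

The gap of this pair moves by 0.0 kcal/mol, which lies within the 0.5 kcal/mol that covers eight cases of ten; and the order stands: the lower barrier is the trifluoromethyl member's in the gas phase and in the conductor-like model of toluene.

How often such an estimate holds was counted on some computed cases of the class; for further cases it may hold less often.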